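The question: which bonds change in the step `C[c:9]1[cH:8][cH:6]c(=O)o[cH:1]1.O=[N+]([O-])c1ccc([C:5]#[CH:4])cc1>>C[C:9]1=[CH:8][C@H:6]2C(=O)O[C@@H:1]1[CH:4]=[C:5]2c1ccc([N+](=O)[O-])cc1`, and what barrier does that step have in two kinds of calculation?

On the pyrone, C1 and C6 are the two ring carbons that take up new bonds, and each carries one hydrogen. C1 stands next to the ring oxygen, and C6 stands next to the ring carbonyl carbon. Between them lie C9, which is bonded to C1 and carries the methyl group, and C8, which is bonded to C6 and carries a hydrogen. On the alkyne, C4 is the terminal carbon and carries one hydrogen, while C5 carries a benzene ring with a nitro group para to the alkyne.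

The step drawn here, read from left to right, is a Diels-Alder reaction of a 2-pyrone with an alkyne.

Two bonds form, C6-C5 and C1-C4. The carbon beside the ring carbonyl thus bonds to the alkyne carbon that bears the aryl group, and the carbon beside the ring oxygen bonds to the terminal alkyne carbon. Within the pyrone, C6-C8 drops to a single bond, C9-C1 drops to a single bond, and C8-C9 rises to a double bond. C5-C4, a triple bond in the alkyne, becomes a double bond.

The product is a bicyclic lactone. Its new ring holds six carbons, C1, C9, C8, C6, C5 and C4, and the carbonyl carbon and ring oxygen now form a bridge between C6 and C1, which are both stereocentres.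

Barriers from the separated molecules, in electronic energy, in the gas phase, on geometries optimised at B3LYP-D3(BJ)/def2-SVP. At B3LYP-D3(BJ)/def2-SVP this step's barrier is 15.7 kcal/mol, at B3LYP-D3(BJ)/def2-TZVP 19.0 kcal/mol: a move by +3.3 kcal/mol. In its class, 77 steps computed alike, the same change comes to +3.7 kcal/mol in the median and to between +3.1 kcal/mol and +4.6 kcal/mol in eight of ten: this step lies inside that span. A next step of this class computed alike: its barrier at B3LYP-D3(BJ)/def2-SVP plus the class's median, give or take 0.9 kcal/mol, is what to expect at B3LYP-D3(BJ)/def2-TZVP: it held in eight of ten or more of these steps. For this step the sum is 19.4 kcal/mol and the barrier at B3LYP-D3(BJ)/def2-TZVP 19.0 kcal/mol: 0.4 kcal/mol apart, within the allowance; taken as it is, the barrier at B3LYP-D3(BJ)/def2-SVP misses that at B3LYP-D3(BJ)/def2-TZVP by 3.3 kcal/mol; this step is itself among the 77 steps counted.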